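I start at the reactant end of the path, at the minimum, with every bond as drawn: `C[O:7][C@@H:3](C)/[CH:4]=[C:5](/C)O`. C3 carries a methyl group, a hydrogen and the methoxy oxygen O7. O7 carries its own methyl group. C3 is a stereocentre here. C4 carries one hydrogen and is double-bonded to C5. C5 carries a methyl group and a hydroxyl group.

I turn to the other end of the reaction: `C[O:7][C@@:5](C)(O)/[CH:4]=[CH:3]/C`. O7 now stands on C5, which also carries the methyl and hydroxyl groups, and C5 is the stereocentre. C3 keeps its methyl group and its hydrogen and is double-bonded to C4.

I read off the bonds that change. C5-O7 forms. C3-O7 breaks. C5-C4 drops to a single bond. C3-C4 rises to a double bond. So the methoxy group shifts from C3 to C5. In the calculation, O7, C3, C4 and C5 form a ring of four atoms at the transition state. Two things stay open for me: where the transition state lies, and in what order the two carbon-oxygen bonds change.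

I fix my terms now. Barriers are counted from the minimum at the reactant end of the path; unless something else is named they are given in electronic energy, in the gas phase, at B3LYP-D3(BJ)/def2-SVP. I also fix the scale for bonds: the charges are IAO charges and the bond orders are of Wiberg's kind, in the IAO basis.

I watch O7 and its two carbons, C3 and C5. 1% into the stretch of the path in which the bonds change, the electronic energy at B3LYP-D3(BJ)/def2-SVP in the gas phase stands at 31.3 kcal/mol above the minimum at the reactant end of the path; C5-O7 is 2.54 Å long (bond order 0.03), C3-O7 is 1.58 Å long (0.84).

Where does the transition state lie? The transition state lies at 46% of the stretch of the path in which the bonds change, and judged by how far the bond changes have come, the transition state is central.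

How high does it stand? The calculation gives a barrier of 57.1 kcal/mol in electronic energy above the minimum at the reactant end of the path at B3LYP-D3(BJ)/def2-SVP in the gas phase. Beside it stands a barrier of 62.2 kcal/mol in electronic energy above the minimum at the reactant end of the path at ωB97M-V/def2-TZVP//B3LYP-D3(BJ)/def2-SVP in the gas phase.

Do C3-O7 and C5-O7 change together, or one after the other? Along the path C3-O7 changes before C5-O7. In numbers, C3-O7 is half changed at 34% of the stretch of the path in which the bonds change, and C5-O7 is half changed at 67% of that stretch.

I return to O7, C3 and C5. 75% into the stretch of the path in which the bonds change, the electronic energy at B3LYP-D3(BJ)/def2-SVP in the gas phase stands at 47.3 kcal/mol above the minimum at the reactant end of the path; C5-O7 is 1.91 Å long (bond order 0.57), C3-O7 is 2.42 Å long (0.09). The point at 75% of that stretch is not the path's end: its energy stands 50.8 kcal/mol above the minimum at the product end of the path. The calculation finds a reaction energy of -3.5 kcal/mol in electronic energy between the minima at the two ends of the path at B3LYP-D3(BJ)/def2-SVP in the gas phase.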